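Start with what is drawn. In `CC([N:8]=[CH2:6])[CH:9]=[C:2]=[CH2:5]` a carbon that carries a methyl group sits between two reactive ends. On one side it is bonded to N8, which is doubly bonded to the methylene carbon C6. On the other side it is bonded to C9, the inner end of an allene: C9 is doubly bonded to C2, and C2 is doubly bonded to the terminal methylene C5. N8 and C2 are kept near each other by the two atoms between them.

In the product `C[C@@H]1[N+:8](=[CH2:6])[C:2](=[CH2:5])[CH-:9]1` the new bond N8-C2 forms. A four-membered ring results, made of N8, C2, C9 and the methyl-bearing carbon. C9-C2 drops to a single bond. Both methylene groups, C6 on N8 and C5 on C2, stay outside the ring and are still drawn as double bonds. N8 now has a formal positive charge and C9 a formal negative one, so a neutral open chain has become a small ring with separated charges.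

Two questions follow for anyone who wants to use this step. How high is the barrier to closing the ring, and how far does the answer depend on the level chosen? A word on conventions: unless something else is named, an energy here is an electronic energy at B3LYP-D3(BJ)/def2-SVP in the gas phase, and a barrier is counted from the minimum at the reactant end of the path.

The geometries were optimised at B3LYP-D3(BJ)/def2-SVP, and for the ring closure the calculation finds a barrier of 43.4 kcal/mol in electronic energy above the minimum at the reactant end of the path at B3LYP-D3(BJ)/def2-SVP in the gas phase. The product end of the path lies at a 33.6 kcal/mol reaction energy in electronic energy between the minima at the two ends of the path at B3LYP-D3(BJ)/def2-SVP in the gas phase.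

The next level gives a barrier of 43.8 kcal/mol in electronic energy above the minimum at the reactant end of the path at B3LYP/def2-SVP//B3LYP-D3(BJ)/def2-SVP in the gas phase. In terms of the shift, going from B3LYP-D3(BJ)/def2-SVP to B3LYP/def2-SVP//B3LYP-D3(BJ)/def2-SVP, in electronic energy in the gas phase, moves the barrier, counted from the minimum at the reactant end of the path, by 0.5 kcal/mol, which counts as about the same. Its value for the ring product is a 34.3 kcal/mol reaction energy in electronic energy between the minima at the two ends of the path at B3LYP/def2-SVP//B3LYP-D3(BJ)/def2-SVP in the gas phase.

The third level returns a barrier of 48.2 kcal/mol in electronic energy above the minimum at the reactant end of the path at M06-2X/def2-TZVP//B3LYP-D3(BJ)/def2-SVP in the gas phase, alongside a 38.0 kcal/mol reaction energy in electronic energy between the minima at the two ends of the path at M06-2X/def2-TZVP//B3LYP-D3(BJ)/def2-SVP in the gas phase. Set against the starting level, going from B3LYP-D3(BJ)/def2-SVP to M06-2X/def2-TZVP//B3LYP-D3(BJ)/def2-SVP, in electronic energy in the gas phase, raises the barrier, counted from the minimum at the reactant end of the path, by 4.8 kcal/mol.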